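`N#[C:7][C@@H:4]1C[C@@H:6]1[CH:2]=O`

The forecaster thought at once of a four-centre exchange with no favourable orbital pathway. It reasoned that two substituents on neighbouring ring carbons would have to leave as a pair, and it expected nothing in the molecule to soften that. The forecaster argued that no shifting hydrogen and no bridging lone pair would help across the four centres. The forecaster held that the new double bond, built inside a three-membered ring, should make the products costly. From this it expected a barrier above that of an allowed pericyclic step. The forecaster judged that the cyano and formyl groups could spread some charge, but it thought that this would help only marginally. With the products expected to lie high, the forecaster reasoned that the transition state should be late. The forecaster pictured the breaking C2-C6 contact as well stretched, and it expected the forming C2-C7 contact to be substantially made.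

What has to be known before any of this can be weighed? The structures come ahead of everything else. The reactant is `N#[C:7][C@@H:4]1C[C@@H:6]1[CH:2]=O`, a cyclopropane that carries the cyano group on C4 and the formyl group on C6. The products are `C1[CH:6]=[CH:4]1` and `N#[C:7][CH:2]=O`. Reading one side against the other, C2-C7 forms, C2-C6 breaks and C4-C7 breaks. The ring bond C6-C4 rises to a double bond. The four labelled carbons C2, C6, C4 and C7 make up the ring of reacting atoms at the saddle point.

How long are the three contacts there? The calculation gives 1.68 Å for C2-C7 and 1.72 Å for C2-C6 and 2.11 Å for C4-C7 at the transition state. For reference, the calculation gives C2-C6 measuring 1.49 Å at the reactant end of the path and C4-C7 measuring 1.44 Å. On the other side it gives C2-C7 measuring 1.48 Å at the product end of the path.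

Distances alone do not say how much bonding remains, so a second quantity is needed. Here by bond order is meant the Wiberg bond order in the IAO basis, by charge the IAO charge, at B3LYP-D3(BJ)/def2-SVP. The calculation finds a C2-C7 bond order of 0.71 at the transition state, a C2-C6 bond order of 0.64 and a C4-C7 bond order of 0.26. The ring bond shows a C6-C4 bond order of 1.21. How far along is each bond on its own scale? By the calculation, C2-C7 stands at 71% of its change in bond order, and C4-C7 stands at 76% of its change in bond order. For the formyl side, C2-C6 stands at 37% of its change in bond order. Over the set, the three forming and breaking bonds have made 61% of their change in bond order on average.

Which of the two breaking bonds moves while the other waits? The calculation says that along the path C4-C7 changes before C2-C6, and that along the path C2-C7 changes before C2-C6. Is there a resting point between these events? By the calculation, the path runs in one stage.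

Does charge build up on the four carbons? At C4 the calculation gives C4 with a charge of -0.15 e at the reactant end of the path and then C4 with a charge of 0.01 e at the transition state. At the cyano carbon it gives C7 with a charge of 0.12 e at the reactant end of the path and C7 with a charge of -0.01 e at the transition state.

Now the energies, and with them a convention: barriers are counted from the minimum at the reactant end of the path; unless something else is named they are given in electronic energy, in the gas phase, at ωB97M-V/def2-TZVP//B3LYP-D3(BJ)/def2-SVP. How high do the products lie? The calculation gives a reaction energy of 61.7 kcal/mol in electronic energy between the minima at the two ends of the path at ωB97M-V/def2-TZVP//B3LYP-D3(BJ)/def2-SVP in the gas phase. How high is the saddle point, and does the answer depend on the functional? According to the calculation, the same saddle point gives a barrier in electronic energy above the minimum at the reactant end of the path in the gas phase of 100.4 kcal/mol at B3LYP-D3(BJ)/def2-SVP, 104.1 kcal/mol at M06-2X/def2-TZVP and 104.1 kcal/mol at ωB97M-V/def2-TZVP.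

The guesses can now be taken one at a time. On the height of the climb, the blind forecast of 78.0 kcal/mol for the barrier in electronic energy above the minimum at the reactant end of the path at ωB97M-V/def2-TZVP//B3LYP-D3(BJ)/def2-SVP in the gas phase came out 26.1 kcal/mol too low. On the forming contact, the blind forecast of 2.05 Å for C2-C7 at the transition state came out 0.37 Å too long. On the formyl contact to the ring, the forecast of 2.15 Å for C2-C6 came out 0.43 Å too long. On the place of the saddle point along the path, the blind forecast that the transition state would be late holds: this is a late transition state.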